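The reaction as drawn, `CCO[C@H:7]1[O:2][CH:3]=[C:6]1C>>CCO/[CH:7]=[C:6](\C)[CH:3]=[O:2]`, carries an ethoxy group and a hydrogen on C7, a methyl group on C6 and a hydrogen on C3. The step drawn here, read from left to right, is a four-electron ring opening of a 2H-oxete. The reactant is a four-membered ring made up of O2, C3, C6 and C7, with a double bond between C3 and C6. C7 is its stereocentre and is bonded to two oxygens, O2 and the ethoxy oxygen. The product is an open-chain aldehyde, with C3 as the carbonyl carbon and O2 as the carbonyl oxygen, and as drawn its ethoxy and methyl groups stand on the same side of the double bond between C6 and C7. O2-C7 breaks. O2-C3 rises to a double bond, C6-C7 rises to a double bond, and C3-C6 drops to a single bond. Every structure stays as optimised in the gas phase; a solvent model changes the energy alone; every barrier is taken from the reactant at its lowest located minimum; all barriers rest on electronic energies from B3LYP-D3(BJ)/def2-SVP. From the gas phase to a conductor-like polarizable continuum model of toluene this step's barrier goes from 12.0 kcal/mol to 10.8 kcal/mol; the shift with the change of medium is -1.2 kcal/mol. In the class as counted, 318 steps, the shift of the barrier has -0.9 kcal/mol as its median and -1.3 kcal/mol to -0.4 kcal/mol as the span of eight in ten; this step belongs to those counted and lies within that span. As for a further step of this class, the class's rule gives that step's barrier in the conductor-like model of toluene as the one in the gas phase less 0.9 kcal/mol; the margin that goes with the estimate is 0.5 kcal/mol, the farthest that the span runs from its median; the margin tells how well the one medium's barrier can stand in for the other's, nothing on the continuum model's accuracy; the margin of this class is larger than half of its median shift (0.5 kcal/mol against 0.9 kcal/mol): in eight of ten counted steps the barrier shifts the same way, by -1.3 kcal/mol at one end and -0.4 kcal/mol at the other. Taking this step as the case, 12.0 kcal/mol less 0.9 kcal/mol is 11.1 kcal/mol; the calculation in the conductor-like model of toluene gives 10.8 kcal/mol; the gap, 0.3 kcal/mol, lies inside the margin; the barrier in the gas phase, left as it is, lies 1.2 kcal/mol from the value computed in the conductor-like model of toluene.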